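`N[CH:9]1[C:4](=O)[O:6][CH2:7]1`

Which bonds have to be made and broken? The four to watch are C9-C4, C7-O6, C9-C7 and C4-O6, and you find them in this reaction: `N[CH:9]1[C:4](=O)[O:6][CH2:7]1>>N[CH:9]=[CH2:7].O=[C:4]=[O:6]`. A carbon-carbon bond breaks, a carbon-oxygen bond breaks, a carbon-carbon single bond becomes a double bond and a carbon-oxygen single bond becomes a double bond: this step and the other members of its class, steps that start from one molecule, taken from two public data sets and computed anew, share this pattern of bonds. Membership goes by the changing bonds and by which of them share an atom, not by what else the molecule bears; the largest member has 9 non-hydrogen atoms.

What are you looking at on the left? The reactant `N[CH:9]1[CH2:7][O:6][C:4]1=O` is a lactone built on a ring of four atoms: C9, C4, O6 and C7, with C7 joined back to C9. C4 is the carbonyl carbon, bearing its doubly bonded oxygen outside the ring, and it is bound to the ring oxygen O6. C9 bears the amino group and one hydrogen. C7 is a methylene carbon.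

And what does the step do to that ring? C9-C4 breaks and C7-O6 breaks. These two bonds share no atom, and you can see that the ring comes apart into two molecules. On one side stands vinylamine, `[CH2:7]=[CH:9]N`: C9-C7 rises to a double bond, and C9 now bears the amino group, one hydrogen and that double bond. On the other side stands carbon dioxide, `O=[C:4]=[O:6]`: C4-O6 rises to a double bond, and C4 now bears two doubly bonded oxygens. What shape do the reacting atoms take on the way? At the saddle point, C9, C4, O6 and C7 form a ring of four atoms.

The two barriers are taken from the minimum at the reactant end of the path; one level serves throughout, B3LYP-D3(BJ)/def2-SVP in the gas phase, for geometries and harmonic frequencies too; in this class one molecule passes through the saddle point. No vibration is ever at rest; what all of them keep at absolute zero is the zero-point energy, and its change enters the barrier. This step's barrier goes from 41.1 kcal/mol in electronic energy to 38.3 kcal/mol with zero-point energy: by -2.8 kcal/mol. 90 steps counted for the class: a median correction of -3.1 kcal/mol, four in five between -4.0 kcal/mol and -2.4 kcal/mol; this step's correction lies inside that range. With only the electronic barrier of a further step in hand: take off 3.1 kcal/mol, keep 0.9 kcal/mol as margin; at least four of five counted steps lay inside. For this step the median correction gives 38.0 kcal/mol, the computed barrier 38.3 kcal/mol: a gap of 0.3 kcal/mol, inside the margin.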